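`C1CC([NH2+:1][BH3-:5])C1.C[C:4](C(F)(F)F)=[O:7]`

With H1-O7 and H5-C4 to be made and H1-N1 and B5-H5 to be broken, what happens at each reacting atom in `C1CC([NH2+:1][BH3-:5])C1.C[C:4](C(F)(F)F)=[O:7]>>C1CC([NH:1][BH2:5])C1.C[C@H:4](C(F)(F)F)[OH:7]`?

The step drawn here, read from left to right, is a transfer of two hydrogens from an amine borane to a carbonyl group.

On the left stands the amine borane, in which N1 carries H1, a second hydrogen, a cyclobutyl group and B5, while B5 carries H5 and two further hydrogens. The cyclobutyl ring has four carbon atoms. N1 bears a formal positive charge and B5 a formal negative charge. Beside this molecule stands the ketone, whose carbonyl carbon C4 bears a methyl group and a trifluoromethyl group and is double-bonded to O7. On the right stand an aminoborane and an alcohol. H1 passes from N1 to O7, and H5 passes from B5 to C4. In the aminoborane, N1 carries one hydrogen, the cyclobutyl group and B5, B5 carries two hydrogens, and neither atom is drawn with a formal charge. In the alcohol, C4-O7 drops to a single bond and O7 carries the former H1 as a hydroxyl group. C4 now bears the former H5, the methyl group, the trifluoromethyl group and O7, and it is drawn as a stereocentre with one defined configuration.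

One set of geometries, optimised at B3LYP-D3(BJ)/def2-SVP, serves both levels; all energies are electronic energies in the gas phase; each reaction energy is taken between the separate, relaxed molecules of the two sides. For this step the calculation gives a reaction energy of -29.6 kcal/mol at M06-2X/def2-TZVP and of -27.2 kcal/mol at ωB97M-V/def2-TZVP; the shift is +2.4 kcal/mol. In this class, with 296 steps counted, the median shift is +2.3 kcal/mol, with eight of ten between +2.0 kcal/mol and +2.7 kcal/mol; this step, one of those counted, lies inside that span. On a further step of the class, the class's rule gives that step's reaction energy at ωB97M-V/def2-TZVP as the one at M06-2X/def2-TZVP plus 2.3 kcal/mol, with a margin of 0.4 kcal/mol (how far that span reaches from its median); what the margin covers is the shift's spread among the counted steps, not the error of either level. This step by the rule: -29.6 kcal/mol plus 2.3 kcal/mol comes to -27.3 kcal/mol, where ωB97M-V/def2-TZVP gives -27.2 kcal/mol, a gap of 0.1 kcal/mol, inside the margin.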